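`c1ccc([C:8]#[N+:5][CH2-:6])cc1.C[C:7]#[C:1]c1ccoc1`

I have two bonds to make, C8-C7 and C6-C1, and none to break, in this step: `c1ccc([C:8]#[N+:5][CH2-:6])cc1.C[C:7]#[C:1]c1ccoc1>>C[C:7]1=[C:1](c2ccoc2)[CH2:6][N:5]=[C:8]1c1ccccc1`. C7-C1 and N5-C8 are each a triple bond on the left and a double bond on the right.

The step drawn here, read from left to right, is a 1,3-dipolar cycloaddition of a nitrile ylide to an alkyne.

I read the left side atom by atom. The first partner is `[CH2-:6][N+:5]#[C:8]c1ccccc1`. C6 is its methylene end and carries the negative charge. N5 is bonded to C6 and carries the positive charge. That makes a pair of charges on neighbouring atoms. C8 is bonded to N5 and holds the phenyl ring. The second partner is `C[C:7]#[C:1]c1ccoc1`. C7 holds the methyl group. C1 holds the furan ring. C7 and C1 are the two carbons of the triple bond.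

Now the right side. C8 is bonded to C7. C6 is bonded to C1. N5 stays between C6 and C8. So the chain of C6, N5 and C8 closes onto C7 and C1. The product holds one new ring, and that ring has five members. It also carries no formal charge. The methyl group, the furan ring and the phenyl ring all keep their carbons. I count the drawn bonds once more: C8-C7 and C6-C1 are new, and C7-C1 and N5-C8 remain as double bonds. Every label stays with its atom from left to right, so I can follow each one.

I fix my terms now. The level is B3LYP-D3(BJ)/def2-SVP in the gas phase and the energies are given in electronic energy, unless something else is named; a barrier is counted from the complex of the two partners. The bond orders are of Wiberg's kind, in the IAO basis.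

I start from the reactant end and walk forward. Where does the transition state lie? The transition state comes at 29% of the stretch of the path in which the bonds change. I check C8-C7 and C6-C1 there: at 29% of the stretch of the path in which the bonds change the electronic energy at B3LYP-D3(BJ)/def2-SVP in the gas phase is 15.6 kcal/mol above the complex of the two partners, with C8-C7 at 2.40 Å (bond order 0.23), C6-C1 at 2.49 Å (0.19).

How far have the bond changes come at this saddle point? Judged by how far the bond changes have come at the transition state, 20% on average (under 40% early, over 60% late), the transition state is early; the per cent of the stretch says where it lies on the way, which is another measure.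

How high is the barrier? The calculation gives a 15.6 kcal/mol barrier in electronic energy above the complex of the two partners at B3LYP-D3(BJ)/def2-SVP in the gas phase. Beside it stands a 16.7 kcal/mol barrier in electronic energy above the complex of the two partners at ωB97M-V/def2-TZVP//B3LYP-D3(BJ)/def2-SVP in the gas phase. The path has a single stage.

C8-C7 and C6-C1 are the bonds I watch next: at 98% of the stretch of the path in which the bonds change the electronic energy at B3LYP-D3(BJ)/def2-SVP in the gas phase is 52.8 kcal/mol below the complex of the two partners, with C8-C7 at 1.66 Å (bond order 0.99), C6-C1 at 1.54 Å (0.98). The point at 98% of that stretch is not the path's end: its energy stands 29.7 kcal/mol above the minimum at the product end of the path. Over the path I have a reaction energy in electronic energy between the minima at the two ends of the path at B3LYP-D3(BJ)/def2-SVP in the gas phase that comes to -82.5 kcal/mol.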